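On seeing `[OH:7][C@@]1(C)CC[C@]2([C@H]3[C@@H]1O3)[C@H](C(C)C)CC[C@@H]2CO.c1(N2CCCC2)cc[n+:2]([C:6](=O)C(C)C)cc1.C([O-:4])(=O)C>>[C@@]1(CC[C@]2([C@H](CC[C@H]2C(C)C)CO)[C@@H]2O[C@@H]21)(C)[O:7][C:6](=O)C(C)C.CC(=O)[OH:4].c1cc(N2CCCC2)cc[n:2]1`, the forecaster pictured a tightly bound ion pair in the gas phase, with the acetate held close to the hydroxyl group and the cationic ring. The drawing shows an acyl transfer from an acyl pyridinium ion to an alcohol, with a carboxylate taking the proton. The forecaster was given the structures, the bonds that change, the method and the questions, but no number.

The forecaster reasoned that this electrostatic well would raise the barrier above what separated ions would show. It reasoned that moving charge during the step should cost some energy. Against this, the forecaster argued that acetate would be a very strong base in the gas phase and would activate the alcohol well. The forecaster reasoned that the pyrrolidino group would make the acyl pyridinium ion less electrophilic. It thought the ring should be a good leaving group once the carbon was tetrahedral. The forecaster thought that a tertiary alcohol next to the epoxide and spiro framework would meet a branched isobutyryl group at C6. It reasoned that both groups should push the barrier up. The forecaster thought the epoxide oxygen might pull slightly on the hydroxyl group and make it a little less nucleophilic. The forecaster expected a real barrier despite the strongly downhill neutralisation of charges.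

For the transition state, the forecaster reasoned that O7 would bond firmly only once it had lost much of its proton. It expected O7-C6 to be well formed but long. The forecaster thought the proton should be in flight. It reasoned that the strong basicity of acetate would couple the transfer of H7 to the attack and that O7-H7 should be clearly stretched.

Now the calculation. Energies and coordinates were produced by OrbMol v2 (a neural network potential). The potential mimics ωB97M-V/def2-TZVPD. A small network taught on like steps at the potential's target DFT level adjusted the electronic energies and left the geometries unchanged. Barriers are counted from the reactant-side minimum, as gas-phase electronic energy; at the start of the path the molecules form a single complex.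

The calculation arrives at a barrier that comes to 14.2 kcal/mol. The blind guess of 14.0 kcal/mol for the barrier was 0.2 kcal/mol too low. The energy balance of the step stands at a reaction energy of -15.7 kcal/mol from one end of the path to the other, with the products together as one complex. Only one starting conformer and arrangement of the partners was followed.

Next come the bonds. The bond orders are Wiberg values, computed with GFN2-xTB. In the reactants N2 carries the acyl group, and C6-N2 breaks in this step. The computed structures have C6-N2 measuring 1.46 Å in the path's first minimum and C6-N2 at 1.55 Å at the transition state. Beside that length stands a C6-N2 bond order of 0.79.

In the products O4 of the acetate holds H7. This new bond appears as H7-O4 at 1.15 Å in the transition state and H7-O4 at 0.98 Å at the path's end. The saddle point also has an H7-O4 bond order of 0.51 in the transition state.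

In the product O7 carries the isobutyryl group. The saddle point has an O7-C6 bond order of 0.39. The length of this bond appears as O7-C6 at 1.36 Å at the end of the path and O7-C6 at 1.89 Å at the saddle point. The forecast of 1.75 Å for O7-C6 ended up 0.14 Å too short.

In the reactants the hydroxyl oxygen O7 carries H7. The saddle point gives this bond an O7-H7 bond order of 0.32 in the transition state. The optimised structures have O7-H7 measuring 1.00 Å at the path's reactant end and O7-H7 at 1.28 Å in the transition state. The forecast of 1.20 Å for O7-H7 ended up 0.08 Å too short. Zero-point energy is left out of the electronic energies, while a hydrogen moves in this step. At the end of this path the pyridine has left the carbon; a shallow tetrahedral adduct on the way is not ruled out at the reference level.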